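`C[N+:7](C)([C@@H:8](c1ccccc1)[CH:3]=[CH2:6])[O-:1]`

Start with the groups on the reacting atoms. N7 carries two methyl groups and the oxygen O1, with a formal positive charge on N7 and a formal negative charge on O1. The fourth bond from N7 goes to C8, a carbon that also carries a phenyl ring and a vinyl group made of C3 and the terminal carbon C6. The reaction as drawn is `C[N+:7](C)([C@@H:8](c1ccccc1)[CH:3]=[CH2:6])[O-:1]>>C[N:7](C)[O:1][CH2:6]/[CH:3]=[CH:8]/c1ccccc1`.

As drawn, from left to right, this step is a [2,3]-Meisenheimer rearrangement of an allylic amine oxide.

Reading the two sides, C6-O1 forms and C8-N7 breaks in the same step. C3-C8 rises to a double bond, and C6-C3 drops to a single bond. The forecaster reasoned that the phenyl ring on C8 would spread out the charge building up there and would lower the barrier. The forecaster thought the oxygen would be a strong attacker at C6 since the charge separation in the reactant would be poorly stabilised. The forecaster reasoned that the product would gain from its carbon-oxygen bond and its trans double bond conjugated with the phenyl ring. It expected the loss of the charge separation to add driving force and to make the step clearly downhill.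

For the numbers, unless something else is named, barriers are counted from the reactant at its lowest located minimum and given in electronic energy, in the gas phase, at ωB97M-V/def2-TZVP//B3LYP-D3(BJ)/def2-SVP. The calculation finds a 15.5 kcal/mol barrier at ωB97M-V/def2-TZVP//B3LYP-D3(BJ)/def2-SVP in the gas phase, in electronic energy, above the reactant at its lowest located minimum. The blind forecast of 22.0 kcal/mol for the barrier in electronic energy above the reactant at its lowest located minimum at ωB97M-V/def2-TZVP//B3LYP-D3(BJ)/def2-SVP in the gas phase turned out 6.5 kcal/mol too high.

The same saddle point can be quoted in other kinds of energy. Zero-point energy enters with a 14.5 kcal/mol barrier at ωB97M-V/def2-TZVP//B3LYP-D3(BJ)/def2-SVP in the gas phase, in electronic energy with zero-point energy, above the reactant at its lowest located minimum. Next comes a 14.4 kcal/mol barrier at ωB97M-V/def2-TZVP//B3LYP-D3(BJ)/def2-SVP in the gas phase, in enthalpy, above the reactant at its lowest located minimum. Moving on to free energy, the step shows a 15.1 kcal/mol barrier at ωB97M-V/def2-TZVP//B3LYP-D3(BJ)/def2-SVP in the gas phase, in free energy (harmonic, 1 atm), above the reactant at its lowest located minimum. The treatment of the low modes then gives a 14.8 kcal/mol barrier at ωB97M-V/def2-TZVP//B3LYP-D3(BJ)/def2-SVP in the gas phase, in free energy (low modes after Grimme, 1 atm), above the reactant at its lowest located minimum. The standard state of a free energy for dissolved molecules is the reference concentration to which every species is referred. With that reference, the two values become a 15.1 kcal/mol barrier at ωB97M-V/def2-TZVP//B3LYP-D3(BJ)/def2-SVP in the gas phase, in free energy (harmonic, 1 M), above the reactant at its lowest located minimum and a 14.8 kcal/mol barrier at ωB97M-V/def2-TZVP//B3LYP-D3(BJ)/def2-SVP in the gas phase, in free energy (low modes after Grimme, 1 M), above the reactant at its lowest located minimum.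

The starting point of the count is a choice as well. Taking the path's own first structure as the zero, the step shows an 11.8 kcal/mol barrier at ωB97M-V/def2-TZVP//B3LYP-D3(BJ)/def2-SVP in the gas phase, in electronic energy, above the minimum at the reactant end of the path.

Now to where the step leads, the product `CN(C)OC/C=C/c1ccccc1`. The path has a -18.0 kcal/mol reaction energy at ωB97M-V/def2-TZVP//B3LYP-D3(BJ)/def2-SVP in the gas phase, in electronic energy, between the minima at the two ends of the path. The geometry level gives a -22.1 kcal/mol reaction energy at B3LYP-D3(BJ)/def2-SVP in the gas phase, in electronic energy, between the minima at the two ends of the path. The step shows a -14.3 kcal/mol reaction energy at ωB97M-V/def2-TZVP//B3LYP-D3(BJ)/def2-SVP in the gas phase, in electronic energy, between the reactant and the product, each at its lowest located minimum. On the overall energy of the step, the blind forecast of -23.0 kcal/mol for the reaction energy in electronic energy between the reactant and the product, each at its lowest located minimum at ωB97M-V/def2-TZVP//B3LYP-D3(BJ)/def2-SVP in the gas phase turned out 8.7 kcal/mol too low.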